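In `Fc1ccccc1-c1ccc[n:3][c:6]1[N:5]=[N+:9]=[N-:4]>>Fc1ccccc1-c1ccc[n:3]2[n:4][n:9][n:5][c:6]12`, the left side is a pyridine ring that bears an azide group on C6, the carbon next to the ring nitrogen N3, and a phenyl group on the ring carbon at the other side of C6; that phenyl group has one fluorine on the carbon next to its link to the pyridine ring. The step drawn here, read from left to right, is an azide-tetrazole ring closure. The azide group is a chain of three nitrogen atoms: N5 is attached to C6, N9 is the central atom with a formal positive charge, and N4 is the terminal atom with a formal negative charge. Both bonds of the chain are drawn double. N3 is a two-connected ring atom in the reactant and carries no formal charge. The right side is one molecule with the same atoms, an isomer of the reactant. One bond forms, N3-N4, and no bond breaks as drawn. This new bond ties the terminal atom of the chain to the ring nitrogen, and N3 is three-connected on the right. A new five-membered ring results, with four nitrogen atoms and one carbon atom. It shares N3 and C6 with the six-membered ring. C6-N5, a single bond on the left, gains double-bond character as a bond of the new ring. N9-N4, drawn double on the left, is a ring bond on the right. The drawing of the product carries no formal charges. Each reaction energy is the difference between the reactant and the product, each at its lowest located minimum: what the product side has, less what the reactant side has; throughout this class one molecule becomes another; the geometries, the harmonic frequencies and the energies all come from one level, B3LYP-D3(BJ)/def2-SVP in the gas phase; 298.15 K, every species an ideal gas at 1 atm. This step's reaction energy: -1.3 kcal/mol in electronic energy, 1.0 kcal/mol in free energy; the correction is +2.3 kcal/mol. The entropy term alone comes to +1.7 kcal/mol: as many molecules leave as entered, and what changes is mostly vibration; beside the entropy term stands +0.6 kcal/mol of zero-point energy and thermal enthalpy. Class aside, over 14,077 computed steps in which one molecule becomes another, none larger than 26 non-hydrogen atoms, the median of the corrections is 0.0 kcal/mol and four in five fall between -1.7 kcal/mol and +2.8 kcal/mol; for a step whose class is not counted, that gives: the electronic reaction energy as it stands, margin 2.8 kcal/mol. Set apart as this class, 401 counted steps show a median correction of +2.2 kcal/mol, with +1.9 kcal/mol to +2.7 kcal/mol for four in five; this step's own correction lies inside that range. The finer rule puts the reaction energy in free energy of a further step of the class at its electronic reaction energy plus 2.2 kcal/mol, margin 0.5 kcal/mol, as far as that range reaches from the median; both margins are on the correction between the two kinds of energy, neither on the level's own error. Worked on this step, the rule by the count of molecules keeps -1.3 kcal/mol; computed: 1.0 kcal/mol; 2.3 kcal/mol apart, inside the count's margin of 2.8 kcal/mol. The class's rule yields -1.3 kcal/mol plus 2.2 kcal/mol, that is 0.9 kcal/mol, and leaves 0.1 kcal/mol to the computed 1.0 kcal/mol: inside the class's margin of 0.5 kcal/mol; on this step the class's rule is the closer of the two. For steps of this kind the more reliable ωB97M-V/def2-TZVP puts the electronic reaction energy about 6 kcal/mol lower than B3LYP-D3(BJ)/def2-SVP does, which would make it about -7 kcal/mol for this step. In free energy that makes about -5 kcal/mol, which is downhill, not uphill.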